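`Cl[C:5](=[CH2:1])[CH:3]=[O:2].C1[CH:9]=[CH:7]1`

Read from the drawing, a chlorine atom sits on C5 and a methylene group bridges C7 and C9 in the step `Cl[C:5](=[CH2:1])[CH:3]=[O:2].C1[CH:9]=[CH:7]1>>Cl[C:5]1=[CH:3][O:2][C@H:7]2C[C@H:9]2[CH2:1]1`. As drawn, from left to right, this step is a hetero-Diels-Alder reaction of a heterodiene with an alkene. In `[CH2:1]=[C:5](Cl)[CH:3]=[O:2]`, C5 is double-bonded to the terminal methylene carbon C1 and singly bonded to C3, the aldehyde carbon, whose oxygen is O2. The partner `[CH:7]1=[CH:9]C1` is a three-membered ring in which C7 and C9, each with one hydrogen, share a double bond. The product side holds one molecule, `Cl[C:5]1=[CH:3][O:2][C@H:7]2C[C@H:9]2[CH2:1]1`: a six-membered ring running O2, C3, C5, C1, C9, C7, fused to the three-membered ring through C7 and C9. The new bonds are C1-C9 and O2-C7. No bond is gone outright: C1-C5, C3-O2 and C9-C7 each drop to a single bond, and C5-C3 rises to a double bond. The geometries come from B3LYP-D3(BJ)/def2-SVP and stay the same at both levels; all energies are electronic energies in the gas phase; reaction energies are differences between the separate, relaxed molecules of the two sides. From B3LYP/def2-SVP to B3LYP-D3(BJ)/def2-SVP this step's reaction energy goes from -52.3 kcal/mol to -57.9 kcal/mol; the shift is -5.6 kcal/mol. Over 174 counted steps of this class, the shift has its median at -6.8 kcal/mol; -8.8 kcal/mol to -5.6 kcal/mol holds eight of ten; this step is among those counted and lies at the upper end of that span. With a further step of this class in hand, the estimate of the reaction energy at B3LYP-D3(BJ)/def2-SVP is the value at B3LYP/def2-SVP less 6.8 kcal/mol, allowing 2.0 kcal/mol, that span's farthest reach from its median; what the margin covers is the shift's spread among the counted steps, not the error of either level. On this step: -52.3 kcal/mol less 6.8 kcal/mol gives -59.1 kcal/mol, against -57.9 kcal/mol at B3LYP-D3(BJ)/def2-SVP; the difference, 1.2 kcal/mol, is inside the margin.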